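Begin with the bonds that form and break, and keep your eye on cobalt as you read this step: `[CoH:5]<-1(<-[P:3](c2ccccc2)(c2ccccc2)c2ccccc2)(<-[C-]#[O+])(<-[CH:1]([C@@]2(C)C(=C(C(=O)S2)C)O)=[CH2:4]1)<-[C-]#[O+]>>[Co:5](<-[P:3](c1ccccc1)(c1ccccc1)c1ccccc1)(<-[C-]#[O+])([C@@H:1]([C@]1(C)SC(=O)C(=C1O)C)[CH3:4])<-[C-]#[O+]`. C4-H5 forms, and Co5-H5 and Co5-C4 pass into an agostic contact. The step is a hydride shift from cobalt to the end carbon of a bound alkene. What sits on the metal? The ligands on Co5 at the start include triphenylphosphine and two carbon monoxide ligands, and H5 and the alkene C1-C4 sit on it as well. At C1 the alkene carries a thiolactone ring through its quaternary carbon, which also bears a methyl group, and the ring has a hydroxy group on its own alkene. The neural network potential OrbMol v2 produced the structures and energies; OrbMol v2 aims to copy ωB97M-V/def2-TZVPD, and a small network taught at that level on like steps corrected both geometries and energies. The alkene starts lined up with the bond from Co5 to H5. At the start P3 stands beside H5 on Co5, and at the end it still stands beside H5.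

The forecaster saw the drawing, the kind of step, the method and a note on the starting form, but no number. The forecaster reasoned that the step needed little reorganisation, with the hydrogen moving with its bonding electrons through a cycle of Co5, C1, C4 and H5. It judged the cobalt-hydrogen bond weak and the metal rich in electrons from the phosphine at P3, and it noted that the carbonyl ligands kept the metal from being too reluctant to release the hydride, all of which pointed to a modest barrier. It then reasoned that the bulky ring carbon on C1, held beside the large phosphine, and the hindered rotation of the alkene raised the cost above that of a simple terminal alkene. It weighed the new carbon-hydrogen and cobalt-carbon bonds against the lost cobalt-hydrogen and alkene π bonds, and it judged that the unsaturated metal, only partly rescued by an agostic contact from the new methyl group, left the step slightly uphill. It expected a saddle point resembling the product in its hydrogen transfer, with cobalt staying near H5 through a bridging hydride.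

Now you can set that reasoning beside the calculation. One arrangement of the ligands was computed, and the complex was taken as a singlet at all three points. No other reactive group of the molecule was tested. What did the calculation give? Gas-phase electronic energy is meant, measured from the starting minimum. The step takes a climb of 1.0 kcal/mol to the saddle point. The path started from a single starting conformer. The second minimum sits 8.3 kcal/mol below the first, which leaves a barrier of 9.3 kcal/mol for the way back. In one direction, forward or back, the barrier is near the error of the method, and zero-point energy is missing from the electronic energies, while a hydrogen moves in this step. How did the forecast fare on energy? The guess of 9.0 kcal/mol for the barrier came out 8.0 kcal/mol too high, and the guess of 3.0 kcal/mol for end minus start ended up 11.3 kcal/mol too high.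

How do the bonds move through the step? C4-H5 passes from 1.67 Å in the transition structure to 1.16 Å in the product form. In the reactant form Co5-H5 is 1.47 Å, at the transition state 1.49 Å, in the product form 1.74 Å. At the transition state Co5-C4 measures 2.12 Å; it is 2.18 Å in the reactant form and 2.20 Å in the product form. C1-C4 passes from 1.37 Å in the reactant form to 1.40 Å at the saddle point and to 1.50 Å in the product form, and Co5-C1 passes from 2.11 Å in the transition state to 1.96 Å in the product form. Co5-P3 is 2.18 Å in the reactant form, 2.20 Å in the transition state and 2.26 Å in the product form. At the transition state the angle Co5-H5-C4 comes to 84°, and the angle C1-Co5-H5 is 90° at the saddle point. At the end H5 and C4 are held by Co5 in an agostic contact, which the drawing leaves out. And the forecast of the saddle point? The guess of 1.70 Å for C4-H5 in the transition structure came out 0.03 Å too long, and on Co5-H5 at the saddle the forecaster said 1.56 Å, which is 0.07 Å too long. With Co5-H5 barely stretched, the saddle point comes earlier in the hydrogen transfer than the product-like one the forecaster expected. The calculation did not choose which carbon ends on cobalt; the drawing set it.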